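`C[Si](C)(C)C[N+:2]([C-:6](C)[CH:9]=[CH2:4])=[CH2:8]`

A: What stays the same in both reactions is the reacting chain. N2 carries C8 as a methylene end and also C6, and C6 carries a methyl group and the vinyl unit C9 and C4. Here it is with the (trimethylsilyl)methyl group on N2: `C[Si](C)(C)C[N+:2]([C-:6](C)[CH:9]=[CH2:4])=[CH2:8]>>C[Si](C)(C)C[N:2]1[C:6](C)=[CH:9][CH2:4][CH2:8]1`.

B: And the other member?

A: The same chain, with the 4-methylphenyl group on N2 in its place: `C=C[C-](C)[N+](=C)c1ccc(C)cc1`.

B: What happens to the chain?

A: C8-C4 forms. C6-C9 rises to a double bond, while N2-C8 and C9-C4 each drop to a single bond. The product `CC1=CCCN1C[Si](C)(C)C` has a five-membered ring.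

B: Where does the change sit relative to those atoms?

A: On N2, which keeps its three neighbours in both reactions. N2 is bonded to C8, one end of the new bond, and the varied group stands next to that atom.

B: Then the questions are plain. Does the group on N2 alter the barrier? Does it alter the transition state at the new bond?

A: The barrier comes to hand once the energies are defined. Unless something else is named, an energy here is an electronic energy at ωB97M-V/def2-TZVP on geometries from B3LYP-D3(BJ)/def2-SVP in the gas phase and a barrier is counted from the reactant at its lowest located minimum. On that footing, from the (trimethylsilyl)methyl member to the 4-methylphenyl member the barrier in electronic energy above the reactant at its lowest located minimum at ωB97M-V/def2-TZVP//B3LYP-D3(BJ)/def2-SVP in the gas phase goes down by 1.5 kcal/mol, from 11.3 kcal/mol to 9.8 kcal/mol.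

B: Now the transition states. The group stands beside C8. The bond to ask about is C8-C4.

A: For bond changes, the bond orders are of Wiberg's kind, in the IAO basis, at B3LYP-D3(BJ)/def2-SVP.

B: How far has that bond come in each member?

A: The share of its change in bond order that C8-C4 has made at the transition state of the (trimethylsilyl)methyl member, 30%, and that at the transition state of the 4-methylphenyl member, 27%, are about the same.

B: And where on the path does each saddle point stand?

A: The transition state is early in both members.

B: Where does the step end, once the ring has closed?

A: At the products, the reaction energy in electronic energy between the reactant and the product, each at its lowest located minimum at ωB97M-V/def2-TZVP//B3LYP-D3(BJ)/def2-SVP in the gas phase for the (trimethylsilyl)methyl member, -43.5 kcal/mol, is higher than that for the 4-methylphenyl member, -46.3 kcal/mol.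

B: Is there a second pair of barriers to set beside the ones we began with?

A: There is: the barrier in electronic energy above the reactant at its lowest located minimum at B3LYP-D3(BJ)/def2-SVP in the gas phase for the (trimethylsilyl)methyl member, 12.9 kcal/mol, is higher than that for the 4-methylphenyl member, 11.3 kcal/mol.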